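Let us put the step on the board: `Clc1cccc([C:1]#[CH:9])c1.C[B:5](C)[Cl:7]>>C[B:5](C)/[CH:9]=[C:1](/c1cccc(Cl)c1)[Cl:7]`. Start with the left side. C1 carries the aromatic ring, which has a chlorine meta to the alkyne, and C9 carries one hydrogen, with a triple bond between these two carbons. B5 carries two methyl groups and Cl7. Now look to the right. B5 stands on C9, Cl7 stands on C1, and the ring stays where it was on C1. So C9-B5 forms, C1-Cl7 forms and B5-Cl7 breaks, while the triple bond C9-C1 becomes a double bond. As drawn, from left to right, this step is a haloboration of an alkyne, boron and the halogen adding to one side over four centres.

Several questions now sit on the board. How high is the barrier? From which starting point do we count it? And how far does the number move when we change the method or surround the molecules with a continuum? We need a convention before we can write anything down. The level is ωB97M-V/def2-TZVP//B3LYP-D3(BJ)/def2-SVP in the gas phase, the energies are given in electronic energy and a barrier is counted from the separated molecules, unless something else is named. For this saddle point the calculation finds a barrier of 16.2 kcal/mol at ωB97M-V/def2-TZVP//B3LYP-D3(BJ)/def2-SVP in the gas phase, in electronic energy, above the separated molecules.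

That count starts with the two molecules far apart. The partners can also meet in a complex at the reactant end of the path, and that minimum is a starting point of its own. From this second zero, the same saddle point carries a barrier of 20.8 kcal/mol at ωB97M-V/def2-TZVP//B3LYP-D3(BJ)/def2-SVP in the gas phase, in electronic energy, above the complex of the two partners. How far apart do the two zeros lie on the optimisation's own footing? Counted from the complex of the two partners the barrier in electronic energy at B3LYP-D3(BJ)/def2-SVP in the gas phase is 6.0 kcal/mol higher than counted from the separated molecules. The depth of the complex is no sharp number here: in a double-zeta basis close partners borrow each other's basis functions, and that lowers both the complex and the transition state by a few kcal/mol against the separated molecules.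

Now we keep every structure as it stands and change only the method that supplies the energy. Side by side, the barrier in electronic energy above the separated molecules in the gas phase, always with the saddle point and the minima on both sides as optimised at B3LYP-D3(BJ)/def2-SVP, comes to 11.9 kcal/mol at B3LYP-D3(BJ)/def2-SVP, 14.6 kcal/mol at B3LYP-D3(BJ)/def2-TZVP, 16.6 kcal/mol at M06-2X/6-31G(d) and 16.2 kcal/mol at ωB97M-V/def2-TZVP. Each of these can be set against the starting entry. Taking one comparison, from B3LYP-D3(BJ)/def2-SVP to B3LYP-D3(BJ)/def2-TZVP//B3LYP-D3(BJ)/def2-SVP the barrier, counted from the separated molecules, rises by 2.7 kcal/mol; both barriers are in electronic energy in the gas phase. Taking another, from B3LYP-D3(BJ)/def2-SVP to M06-2X/6-31G(d)//B3LYP-D3(BJ)/def2-SVP the barrier, counted from the separated molecules, rises by 4.7 kcal/mol; both barriers are in electronic energy in the gas phase.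

What happens to the count once a continuum surrounds the molecules? Going from the gas phase to a conductor-like polarizable continuum model of acetonitrile at B3LYP-D3(BJ)/def2-SVP, in electronic energy, lowers the barrier, counted from the separated molecules, by 2.3 kcal/mol, while going from the gas phase to the SMD (solvation model based on density) continuum model of acetonitrile at B3LYP-D3(BJ)/def2-SVP, in electronic energy, lowers the barrier, counted from the separated molecules, by 2.5 kcal/mol. Turning to the other solvent on the board, going from the gas phase to a conductor-like polarizable continuum model of toluene at B3LYP-D3(BJ)/def2-SVP, in electronic energy, lowers the barrier, counted from the separated molecules, by 1.1 kcal/mol, while going from the gas phase to the SMD (solvation model based on density) continuum model of toluene at B3LYP-D3(BJ)/def2-SVP, in electronic energy, lowers the barrier, counted from the separated molecules, by 1.2 kcal/mol.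

Where does the step lead? The path ends with a -6.6 kcal/mol reaction energy at ωB97M-V/def2-TZVP//B3LYP-D3(BJ)/def2-SVP in the gas phase, in electronic energy, between the minima at the two ends of the path. The optimisation's own method gives a -8.8 kcal/mol reaction energy at B3LYP-D3(BJ)/def2-SVP in the gas phase, in electronic energy, between the minima at the two ends of the path.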